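Acetyl on one molecule, methyl and aldehyde on the other: these are the groups next to the reacting atoms in `CC(=O)[CH:5]=[N+:1]=[N-:2].C[C:9](C=O)=[CH2:3]>>CC(=O)[C@@H:5]1[N:1]=[N:2][CH2:3][C@:9]1(C)C=O`. As drawn, from left to right, this step is a 1,3-dipolar cycloaddition of a diazo compound to an alkene.

The diazo compound is `CC(=O)[CH:5]=[N+:1]=[N-:2]`. Its three-atom chain runs from C5 through N1 to N2. C5 carries one hydrogen and the acetyl group, whose carbonyl carbon is bonded straight to C5. N1 is drawn with the formal plus charge, and N2, the end atom, with the formal minus charge. The alkene is `C[C:9](C=O)=[CH2:3]`. Its double bond joins C9 to C3. C3 is a bare methylene end with two hydrogens. C9 carries no hydrogen: it holds the methyl group and the aldehyde group. The two carbonyl groups, the ketone beside C5 and the aldehyde beside C9, are drawn unchanged on both sides of the arrow.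

Two bonds form. C5-C9 joins the carbon of the diazo compound to the substituted alkene carbon, and N2-C3 joins the end nitrogen to the methylene end. Each end of the three-atom chain thus takes one alkene carbon. C5-N1 drops to a single bond, and C9-C3 drops to a single bond. The product `CC(=O)[C@@H:5]1[N:1]=[N:2][CH2:3][C@:9]1(C)C=O` is a ring of five atoms, C5, N1, N2, C3 and C9, with a nitrogen-nitrogen double bond and no formal charges. C5 bears its hydrogen and acetyl group, C3 is now a ring methylene, and C9 holds the methyl and aldehyde groups; C5 and C9 are both stereocentres as drawn.

Electronic energies in the gas phase, barriers from the separated molecules; both levels on geometries from B3LYP-D3(BJ)/def2-SVP. This step's barrier reads 21.5 kcal/mol at M06-2X/def2-TZVP and 19.7 kcal/mol at ωB97M-V/def2-TZVP, a move by -1.8 kcal/mol. The class's own record, 633 steps computed alike: a median move of -1.5 kcal/mol, eight of ten from -2.0 kcal/mol to -0.9 kcal/mol: this step lies inside that span. The barrier at M06-2X/def2-TZVP with the class's median added came within 0.6 kcal/mol of the barrier at ωB97M-V/def2-TZVP in eight of ten or more of these steps: allow for as much on a next step of the class. For this step the sum is 20.0 kcal/mol and the barrier at ωB97M-V/def2-TZVP 19.7 kcal/mol: 0.3 kcal/mol apart, within the allowance.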